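Student: When people quote "the barrier" of `n1oc(nc1NC=O)-c1cc([c:8](c(c1)C(C)(C)C)[O-:5])C(C)(C)C.C[CH2:2][Br:9]>>c1(cc(C(C)(C)C)[c:8]([O:5][CH2:2]C)c(C(C)(C)C)c1)-c1nc(NC=O)no1.[Br-:9]`, which number do they mean?

Tutor: Look at the bonds. O5-C2 forms and C2-Br9 breaks. On the left, O5 bears the negative charge of the substrate and stands on ring carbon C8, with tert-butyl groups on both ring carbons beside C8. C2 is the methylene carbon of the bromoethane, bonded to Br9. On the right, O5 is bonded to C2 and Br9 is a bromide ion. The drawing shows an SN2 attack on an alkyl halide by an aryloxide.

One saddle point lies between those two sides, and its height can be quoted as several numbers, all correct. So how high is it? Does the answer shift with the kind of energy? And where does the count begin?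

Take one convention to open with: the measure is gas-phase electronic energy, from the separate molecules, unless said otherwise. The origin of the energies and geometries is a neural network potential, OrbMol v2. The calculation gives the step a barrier that comes to 15.0 kcal/mol in electronic energy above the separated molecules. The path was traced from a single initial conformer.

Which kind of energy comes next? Here the calculation goes from bare electronic energy straight to free energy, with a special treatment of the soft vibrations. In the treatment of low modes after Grimme, each vibration's entropy lies between that of a harmonic oscillator and that of a free rotor, the softer vibrations closer to the rotor, while zero-point energy and enthalpy stay harmonic. Free energy (low modes after Grimme, 298 K, 1 atm) instead of electronic energy lifts the barrier from the isolated molecules by 13.4 kcal/mol. The step then has a barrier that comes to 28.4 kcal/mol in free energy above the separated molecules.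

Now the zero, the second choice hidden in the phrase "the barrier". The two partners offer two places to begin the count. The electronic barrier is 9.5 kcal/mol higher from the complex of the two partners than from the separate molecules. That gives the step a barrier that comes to 24.5 kcal/mol in electronic energy above the complex of both partners. Its counterpart for the other kind of energy is a barrier that comes to 25.8 kcal/mol in free energy above the complex of both partners. The potential stands in for ωB97M-V in def2-TZVPD.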